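Bonds to make and break, by atom label, reading from `C/[N+:9]([CH2-:3])=[CH:7]/[C:4](C)=[O:6].C[C:5]#[C:8]CC#N>>C[N:9]1[CH2:3][C:8](CC#N)=[C:5](C)[C@H:7]1[C:4](C)=[O:6]`.

The step drawn here, read from left to right, is a 1,3-dipolar cycloaddition of an azomethine ylide to an alkyne.

Note to self: two bonds form, C7-C5 and C3-C8, and no bond is drawn as breaking. The ylide supplies the three-atom unit C3, N9, C7. C3 is a methylene end with the formal negative charge. N9 has the formal positive charge, carries a methyl group and is doubly bonded to C7. C7 has one hydrogen and an acetyl group, whose carbonyl carbon is C4 and whose oxygen is O6. The alkyne supplies the two-atom unit C5, C8: C5 bears a methyl group and C8 bears a cyanomethyl group. C5-C8 is a triple bond in the alkyne and a double bond in the product. The product carries no formal charges, and N9 is singly bonded to both C3 and C7. Its ring as drawn has five members: N9, C3, C8, C5 and C7. C7 is a stereocentre in the drawn product.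

Every barrier here is an electronic energy at B3LYP-D3(BJ)/def2-SVP; nothing was optimised in a solvent model: the gas-phase geometries are kept, and the energy in such a model is computed on them as they are; every barrier is taken from the separated molecules. For this step a barrier of 2.1 kcal/mol in the gas phase stands beside one of 6.1 kcal/mol in a conductor-like polarizable continuum model of acetonitrile, a shift of +4.0 kcal/mol with the change of medium. Taking the 142 counted steps of the class together, the same change of medium shifts the barrier by +2.6 kcal/mol in the median, and by +1.8 kcal/mol to +3.2 kcal/mol in eight of ten; this step is one of the counted; it lies above that span. With a further step of the class in view, the barrier in the conductor-like model of acetonitrile is estimated as the one in the gas phase plus 2.6 kcal/mol; the margin on that is 0.8 kcal/mol (so far does the span reach from its median); what the margin covers is the shift's spread among the counted steps, not a model's error. For the step at hand, 2.1 kcal/mol plus 2.6 kcal/mol gives 4.7 kcal/mol; the calculation in the conductor-like model of acetonitrile gives 6.1 kcal/mol, so that 1.4 kcal/mol lies between the two, outside the margin; the barrier in the gas phase, left as it is, lies 4.0 kcal/mol from the value computed in the conductor-like model of acetonitrile.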